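The first partner, `CC(C)[C:2]#[N+:6][O-:3]`, carries an isopropyl group on C2. From C2 a triple bond runs to N6, which bears a formal positive charge, and N6 is joined to O3, which bears the formal negative charge. The second partner, `C/[CH:7]=[CH:9]/Br`, is an alkene with a methyl group on C7 and a bromine atom on C9, the two on opposite sides of the double bond as drawn.

The product is `CC(C)[C:2]1=[N:6][O:3][C@H:9](Br)[C@H:7]1C`. In it C2 is joined to C7 and O3 is joined to C9, so a ring of five atoms has closed, made of C2, N6, O3, C9 and C7. The isopropyl group stays on C2, the methyl group on C7 and the bromine on C9, next to the ring oxygen.

Reading the two sides against each other tells which bonds change. C2-C7 forms and O3-C9 forms. The bond C2-N6 drops to a double bond, and C7-C9 drops to a single bond. At the transition state the reacting atoms form a ring of five atoms.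

Three things are open. How high is the climb? Where on the path does the transition state lie? And do the two new bonds close together or one after the other?

Two conventions are needed for what comes next. For the energies, energies are given in electronic energy at B3LYP-D3(BJ)/def2-SVP in the gas phase, unless something else is named, and a barrier is counted from the complex of the two partners. For the bonds, the bond orders are of Wiberg's kind, in the IAO basis.

The thing to look at on the way up is the pair of gaps between the partners, from C2 to C7 and from O3 to C9. 25% into the stretch of the path in which the bonds change, the electronic energy at B3LYP-D3(BJ)/def2-SVP in the gas phase stands at 17.8 kcal/mol above the complex of the two partners; C2-C7 is 2.22 Å long (bond order 0.24), O3-C9 is 2.42 Å long (0.17).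

Where does the top of the climb stand relative to that point? In the calculation, the transition state lies at 31% of the stretch of the path in which the bonds change. Judged by how far the bond changes have come, the transition state is early.

How high is that top? The path's own answer is an 18.3 kcal/mol barrier in electronic energy above the complex of the two partners at B3LYP-D3(BJ)/def2-SVP in the gas phase. A single-point energy on the same geometries yields a 20.8 kcal/mol barrier in electronic energy above the complex of the two partners at ωB97M-V/def2-TZVP//B3LYP-D3(BJ)/def2-SVP in the gas phase.

Is there any resting place between the two bond closures? On this, the path has a single stage.

Now the sequence of the two closures within that passage. As for the carbon-carbon bond, C2-C7 reaches half of its change at 40% of the stretch of the path in which the bonds change. As for the carbon-oxygen bond, O3-C9 reaches half of its change at 58% of that stretch. The computed bond orders settle the sequence: along the path O3-C9 lags behind C2-C7.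

What remains is the product end, where the ring is to be inspected at the same two contacts, one beside the methyl group and one beside the bromine. 96% into the stretch of the path in which the bonds change, the electronic energy at B3LYP-D3(BJ)/def2-SVP in the gas phase stands at 29.3 kcal/mol below the complex of the two partners; C2-C7 is 1.55 Å long (bond order 0.96), O3-C9 is 1.57 Å long (0.90).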